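Notes on this one, drawing to start with: `FC(F)[C:2]#[N+:9][S-:8].CC[C:6](C1CC1)=[O:1]>>CC[C@@:6]1(C2CC2)[C:2](C(F)F)=[N:9][S:8][O:1]1`. A difluoromethyl group sits on C2, with N9 and then S8 next along the chain, and C6 carries an ethyl group and a cyclopropyl group and is double-bonded to O1.

The step drawn here, read from left to right, is a 1,3-dipolar cycloaddition of a nitrile sulfide to a carbonyl group. This way round is one of two ways in which these two partners could add; calculation alone does not settle which way such partners take in an experiment.

On the left stand two molecules. `FC(F)[C:2]#[N+:9][S-:8]` is the nitrile sulfide: a chain of C2, N9 and S8, with a triple bond drawn between C2 and N9, a formal positive charge on N9 and a formal negative charge on S8. `CC[C:6](=[O:1])C1CC1` is a ketone. On the right stands one molecule, `CC[C@:6]1(C2CC2)[O:1][S:8][N:9]=[C:2]1C(F)F`, with a five-membered ring of C6, C2, N9, S8 and O1. Two bonds are new on the product side: C2-C6, carbon to carbon, and S8-O1, sulfur to oxygen. C6-O1 drops to a single bond. C2-N9 is drawn double on the product side, and N9 and S8 carry no formal charge there. With its two groups plus O1 and C2, C6 is a stereocentre, and the drawing gives it one definite configuration.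

The geometries come from B3LYP-D3(BJ)/def2-SVP and stay the same at both levels; the energies are electronic, in the gas phase; each reaction energy is taken between the separate, relaxed molecules of the two sides. From B3LYP-D3(BJ)/def2-SVP to ωB97M-V/def2-TZVP this step's reaction energy goes from -19.2 kcal/mol to -29.6 kcal/mol: a shift of -10.4 kcal/mol. For this class (63 counted steps), the median shift is -8.3 kcal/mol, with eight of ten between -10.0 kcal/mol and -6.9 kcal/mol; this step is not among those counted; it lies under that span. On a further step of the class, the estimate of the reaction energy at ωB97M-V/def2-TZVP is the value at B3LYP-D3(BJ)/def2-SVP less 8.3 kcal/mol, allowing 1.7 kcal/mol, that span's farthest reach from its median; such a margin covers the move from one level to the other and says nothing of the error left at the second. Applied to this step, the rule turns -19.2 kcal/mol into -27.5 kcal/mol (less 8.3 kcal/mol), where ωB97M-V/def2-TZVP gives -29.6 kcal/mol; the difference, 2.1 kcal/mol, is outside the margin.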